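Note to self, the step as drawn: `CCCS(=O)(=O)[N:9]=[S:5](CC)[CH2:4][CH3:8]>>CCCS(=O)(=O)[NH:9][S:5]CC.[CH2:4]=[CH2:8]`. One bond to make, H8-N9, and two to break, H8-C8 and C4-S5. As drawn, from left to right, this step is a syn elimination of a sulfilimine over five centres, the nitrogen taking the beta hydrogen, giving an alkene and a sulfenamide. Left side: one molecule, `CCCS(=O)(=O)[N:9]=[S:5](CC)[CH2:4][CH3:8]`, the sulfilimine, with no formal charge on any atom as drawn. The five centres are H8, C8, C4, S5 and N9: the hydrogen, two carbons, the sulfur and the nitrogen. C4 and C8 are the two carbons of one ethyl group on S5. C4 is the methylene carbon bonded to S5, and C8 is the methyl end, with H8 as one of its three hydrogens. A second ethyl group stands on S5, and that sulfur is drawn with a double bond to N9. N9 carries a propylsulfonyl group: a sulfonyl sulfur with two oxygens and a three-carbon chain. Right side: two molecules, both neutral as drawn. The first is `CCCS(=O)(=O)[NH:9][S:5]CC`, the sulfenamide, in which the new H8-N9 bond stands on a nitrogen that has a single bond to S5. C4-S5 is lost, and S5 is drawn with two single bonds. The second is `[CH2:4]=[CH2:8]`, ethene, made of C4 and C8 with their remaining hydrogens, two on each carbon. H8-C8 is lost on that side, and C8-C4 rises to a double bond. A single level serves throughout, B3LYP-D3(BJ)/def2-SVP in the gas phase, for geometries and harmonic frequencies too; the two reaction energies told here are taken between the separate, relaxed molecules of the two sides, as the product side's energy less the reactant side's; the class is one in which one molecule becomes two. This step has an electronic reaction energy of 5.1 kcal/mol; with zero-point energy it stands at 2.1 kcal/mol: a correction of -3.0 kcal/mol. Zero-point energy is what vibrations hold even at absolute zero, and the correction is its change from the reactant side to the product side; one molecule ends as two, so some vibrations have turned into free motion, and the product side holds less zero-point energy. Whatever the class, over 8,900 computed steps in which one molecule becomes two, the largest with 27 non-hydrogen atoms, the correction has a median of -3.7 kcal/mol, and four in five lie between -5.0 kcal/mol and -2.4 kcal/mol; for a step whose class is not counted, that gives the rule by the count of molecules: electronic reaction energy less 3.7 kcal/mol, margin 1.3 kcal/mol. In this class by itself 95 steps are counted: a median correction of -2.6 kcal/mol, with four in five from -3.0 kcal/mol to -2.3 kcal/mol; the step told here stands at the lower end of that range. Knowing the class sharpens the estimate: take 2.6 kcal/mol off the electronic reaction energy of a further step to reach the one with zero-point energy, margin 0.4 kcal/mol, and at least four in five of the counted corrections lie that near the median; neither margin says how accurate a reaction energy is at this level: each measures the spread of the correction. For this step the estimate by the count of molecules is 1.4 kcal/mol, the computed value 2.1 kcal/mol: 0.7 kcal/mol away, inside the count's margin of 1.3 kcal/mol. By the class's rule the estimate is 5.1 kcal/mol less 2.6 kcal/mol, or 2.5 kcal/mol: a gap of 0.4 kcal/mol to the computed 2.1 kcal/mol, inside that rule's margin of 0.4 kcal/mol; the nearer estimate is the class's.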